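A: Start from the drawings. The first reactant is `O=CC[NH:3][CH:8]=O`, the second `O=[CH:8][NH:3]C1CC1`. Each is a formamide whose nitrogen, N3, carries one hydrogen, H3, and whose formyl carbon, C8, carries another, H8.

B: And the step itself?

A: For the 2-oxoethyl member it is `O=CC[NH:3][CH:8]=O>>[H][H].O=CC[N:3]=[C:8]=O`. N3-H3 breaks, C8-H8 breaks, and H3-H8 forms. The reacting atoms make a ring of four atoms at the transition state. The products are dihydrogen and an isocyanate, `O=C=NCC=O` in one case and `O=C=NC1CC1` in the other.

B: Where does the varied group sit?

A: Directly on N3, an atom that gives up a bond. In one member it is a methylene carrying an aldehyde, in the other a three-membered carbon ring.

B: What would one expect from that alone?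

A: The forecaster reasoned that the aldehyde carbonyl would pull electron density from the nitrogen through the methylene. It thought that such a nitrogen would keep its hydrogen more tightly and would be less willing to build the cumulated double bond. A contact between the aldehyde oxygen and the amide hydrogen might also stabilise that reactant. The forecaster pictured the cyclopropyl ring as a mild donor that could conjugate with the developing nitrogen-carbon double bond. It expected small effects pointing one way, with the cyclopropyl member reacting more easily.

B: Conventions, please, ahead of any energy.

A: Here, unless something else is named, an energy here is an electronic energy at ωB97M-V/def2-TZVP on geometries from B3LYP-D3(BJ)/def2-SVP in the gas phase, and a barrier is counted from the minimum at the reactant end of the path. On the ordering, the blind forecast that the cyclopropyl member would have the lower barrier holds: the barrier in electronic energy above the minimum at the reactant end of the path at ωB97M-V/def2-TZVP//B3LYP-D3(BJ)/def2-SVP in the gas phase for the 2-oxoethyl member, 87.1 kcal/mol, is higher than that for the cyclopropyl member, 84.1 kcal/mol.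

B: And the size of the gap?

A: The blind forecast of 2.0 kcal/mol for the gap by which the cyclopropyl member would lie below the other, both barriers taken in electronic energy above the minimum at the reactant end of the path at ωB97M-V/def2-TZVP//B3LYP-D3(BJ)/def2-SVP in the gas phase, came out 1.0 kcal/mol too small, which counts as a hit. Stated directly, the barrier in electronic energy above the minimum at the reactant end of the path at ωB97M-V/def2-TZVP//B3LYP-D3(BJ)/def2-SVP in the gas phase of the 2-oxoethyl member lies 3.0 kcal/mol above that of the cyclopropyl member.

B: Now the two saddle points. The group sits on N3. Take N3-H3 to begin with.

A: One note: bond orders are Wiberg bond orders in the IAO basis, at B3LYP-D3(BJ)/def2-SVP. For that bond, the share of its change in bond order that N3-H3 has made at the transition state of the cyclopropyl member, 63%, and that at the transition state of the 2-oxoethyl member, 62%, are about the same.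

B: The other breaking bond, C8-H8?

A: The share of its change in bond order that C8-H8 has made at the transition state of the cyclopropyl member, 60%, and that at the transition state of the 2-oxoethyl member, 59%, are about the same.

B: And the new bond between the two hydrogens?

A: The share of its change in bond order that H8-H3 has made at the transition state of the cyclopropyl member, 36%, and the share of its change in bond order that H3-H8 has made at the transition state of the 2-oxoethyl member, 35%, are about the same. Within the 2-oxoethyl member, N3-H3 is further along than H3-H8 at the transition state of the 2-oxoethyl member, and at the transition state of the 2-oxoethyl member, N3-H3 and C8-H8 are about equally far along.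

B: The cyclopropyl member on its own?

A: At the transition state of the cyclopropyl member, N3-H3 is further along than H8-H3, and N3-H3 and C8-H8 are about equally far along at the transition state of the cyclopropyl member.

B: How evenly do the bonds change?

A: The synchronicity at the transition state of the cyclopropyl member, 0.84, and that at the transition state of the 2-oxoethyl member, 0.84, are about the same. As for position along the path, the transition state is central in both members.

B: Where does the step end?

A: The reaction energy in electronic energy between the minima at the two ends of the path at ωB97M-V/def2-TZVP//B3LYP-D3(BJ)/def2-SVP in the gas phase for the cyclopropyl member, 26.5 kcal/mol, and that for the 2-oxoethyl member, 27.2 kcal/mol, are about the same.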